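Groups at the reacting atoms, straight from the drawing: `O=c1o[cH:2][c:4](C(F)(F)F)[cH:3][cH:8]1.c1ccc([C:7]#[CH:9])nc1>>O=C1O[C@@H:2]2[C:4](C(F)(F)F)=[CH:3][C@H:8]1[CH:9]=[C:7]2c1ccccn1`. On the left stands a six-membered ring that holds one oxygen and a carbonyl carbon, and its other four atoms are labelled. C2 carries a hydrogen and is bonded to the ring oxygen. C8 also carries a hydrogen and is bonded to the carbonyl carbon. Between these two ends lie C4, which bears the trifluoromethyl group, and C3, which bears a hydrogen. The trifluoromethyl group therefore sits next to C2, one atom along the chain, and C8 has the carbonyl group as its neighbour. The second molecule is a terminal alkyne. C9 carries a hydrogen, and C7 carries a pyridine ring, attached through the ring carbon that is bonded to the ring nitrogen.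

The step drawn here, read from left to right, is a Diels-Alder reaction of a 2-pyrone with an alkyne.

Now the account of the bonds. Two bonds form: C8-C9 and C2-C7. So the alkyne end with the hydrogen goes to the ring carbon beside the carbonyl group, and the alkyne end with the pyridine ring goes to the ring carbon beside the ring oxygen. Inside the old ring, C8-C3 drops to a single bond, C4-C2 drops to a single bond, and C3-C4 rises to a double bond. C9-C7 is drawn triple on the left and double on the right. As drawn, every bond of the two starting molecules is still present in the product, some of them with a changed order.

The product is a bicycle with C2 and C8 as bridgeheads, both drawn as stereocentres, each with one hydrogen. Three bridges join them: the ring oxygen with the carbonyl carbon, then C4 with C3, then C7 with C9. The trifluoromethyl group stays on C4, now a carbon of the C3-C4 double bond, and the pyridine ring stays on C7, a carbon of the other double bond. Both of these substituted carbons are bonded to C2, and both hydrogen-bearing alkene carbons, C3 and C9, are bonded to C8.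

At B3LYP-D3(BJ)/def2-SVP in the gas phase: electronic energies, counted from the complex of the two partners; a bond's progress is the share made of its change in Wiberg bond order between the path's two ends. The step has a barrier of 24.8 kcal/mol and a reaction energy of -32.8 kcal/mol. The saddle point in numbers: C8-C9 2.27 Å (bond order 0.32) and C2-C7 2.18 Å (bond order 0.33). 33%: so far, on the mean, the two forming bonds have come at the saddle point; over 157 steps of the class, computed alike, the median is 33%, and the middle eight tenths run from 31% to 35%: this step lies inside that span. Halved at the median of their reaction energies, -31.9 kcal/mol, these steps show a median of 32% at the saddle points of the more downhill half and of 34% in the other half: in this class the bonds have come less far at the saddle points of the more downhill steps; this step is of the more downhill half. Its class beside two others computed alike, in the order of their median reaction energies; each gives that median and the median of how far the bonds have come at the saddle points: 104 steps of the kind a 1,5-electrocyclisation of an N-vinyl nitrile imine: -39.9 kcal/mol, 26%; this step's own class, 157 steps: -31.9 kcal/mol, 33%; 218 steps of the kind a [1,5]-sigmatropic shift of a silyl group around a cyclopentadiene ring: +1.8 kcal/mol, 51%. A next step of this step's class has 2 points to allow for around the class's median: eight of ten or more of its steps keep within that; less far the more downhill that next step is. At the more reliable ωB97M-V/def2-TZVP the median reaction energy for the 1,5-electrocyclisation of an N-vinyl nitrile imine would be about -51 kcal/mol in place of -39.9 kcal/mol.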